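`C[B:4](C)[C@@H:8]1[CH:9]=[CH:2][CH:6]=[C:7]1c1ccc(F)cc1>>C[B:4](C)[C:7]1(c2ccc(F)cc2)[CH:8]=[CH:9][CH:2]=[CH:6]1`

`COC(OC)[C:7]1=[CH:6][CH:2]=[CH:9][C@@H:8]1[B:4](C)C>>COC(OC)[C:7]1([B:4](C)C)[CH:6]=[CH:2][CH:9]=[CH:8]1`

Taken from left to right as drawn, the one reaction is a [1,5]-sigmatropic shift of a boryl group around a cyclopentadiene ring and so is the other.

One group differs between the two drawings: C7 carries a 4-fluorophenyl ring in the 4-fluorophenyl member and a dimethoxymethyl group, a carbon with two methoxy groups and one hydrogen, in the dimethoxymethyl member. The left-hand side of each reaction is a five-membered carbon ring with a dimethylboryl group on C8, and C8 also has a hydrogen. The right-hand side is an isomer of it, with the dimethylboryl group on C7. The right-hand side has the bond B4-C7, absent on the left, and the bond B4-C8 is gone. Four ring bonds are drawn differently on the two sides. C7-C6 drops to a single bond, and so does C2-C9. C8-C9 rises to a double bond, and so does C6-C2. The varied group sits directly on an atom whose bonds change. On the left-hand side its carbon neighbour C8 holds the boron, and C7 is a doubly bonded ring carbon. On the right-hand side, C7 holds both the varied group and the boron, and has no double bond in the ring.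

The four numbers rest on the structures optimised in the gas phase; the four reaction energies are electronic energies, computed at B3LYP-D3(BJ)/def2-SVP; a reaction energy is, for both members, the difference between the reactant and the product, each at its lowest located minimum, left-hand side subtracted from right-hand side; two reaction energies within 1.0 kcal/mol of each other are too close to call; otherwise the more negative one is named as the lower.

For the reaction energy in the gas phase the calculation returns 8.1 kcal/mol for the 4-fluorophenyl member and 4.1 kcal/mol for the dimethoxymethyl member: the dimethoxymethyl member is lower in reaction energy by 4.0 kcal/mol.

In a conductor-like polarizable continuum model of acetonitrile the reaction energy of the 4-fluorophenyl member is 8.2 kcal/mol and that of the dimethoxymethyl member 4.7 kcal/mol: the dimethoxymethyl member is lower in reaction energy by 3.5 kcal/mol.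

Run the dimethoxymethyl member's reaction forwards and the 4-fluorophenyl member's backwards, on paper: the energy of that exchange is the dimethoxymethyl member's reaction energy less the 4-fluorophenyl member's.

On going from the gas phase to the conductor-like model of acetonitrile the reaction energy of the 4-fluorophenyl member shifts by +0.1 kcal/mol, the one of the dimethoxymethyl member by +0.6 kcal/mol; the difference between the two changes by 0.5 kcal/mol, from -4.0 kcal/mol to -3.5 kcal/mol.

In this class, where 65 pairs of 50 reactions are counted, 0.3 kcal/mol is the median size of a difference's change, 0.2 kcal/mol that of a reaction energy's shift; in eight pairs out of ten the change is 0.9 kcal/mol or less; of 47 pairs with a lower member in the gas phase, that member is still the lower in the conductor-like model of acetonitrile in 46, the other one in none, and the call is too close in 1; this pair is part of that count.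

If a further pair from the class is to be judged, the difference in the gas phase serves as the estimate in the conductor-like model of acetonitrile, to within 0.9 kcal/mol eight times out of ten; the lower member stays the lower in 46 of 47 pairs that can be ranked; in this class one reaction energy alone shifts no more than a difference changes: 0.2 kcal/mol against 0.3 kcal/mol in the median; what is measured is the change of medium, not the error of the continuum model.

The rule, applied to this pair, misses by 0.5 kcal/mol, within the 0.9 kcal/mol allowed; and the dimethoxymethyl member keeps the lower reaction energy from the gas phase to the conductor-like model of acetonitrile.

How often such an estimate holds was counted on some computed cases of the class; for further cases it may hold less often.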